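The forecaster could see the two drawn structures, the list of bonds that change, and the level and medium at which the answer was wanted. It saw no geometry and no energy from the calculation. The reaction is `[H]/N=[C:8](/C)[C:7](=C)[CH:2]=[C:9](N)N>>[H]/N=[C:8](/C)[C:9](N)(N)[CH:2]=[C:7]=C`.

The drawn structures can be set side by side. In the reactant `[H]/N=[C:8](/C)[C:7](=C)[CH:2]=[C:9](N)N`, C8 bears an imino nitrogen and a methyl group and is bonded to C7. C7 also carries a terminal methylene group and is bonded to C2. C2 is doubly bonded to C9, and C9 carries two amino groups. In the product `[H]/N=[C:8](/C)[C:9](N)(N)[CH:2]=[C:7]=C`, C8 is bonded to C9, and C7 stands in the middle of two cumulated double bonds. Between the two pictures C9-C8 forms and C8-C7 breaks. C7-C2 rises to a double bond. C9-C2 drops to a single bond. The four reacting atoms C8, C7, C2 and C9 form a four-membered ring at the transition state.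

The forecaster reasoned that this is a shift of a carbon group from one terminus of a three-carbon frame to the other. It thought that the lone pair on the imino nitrogen could interact with that frame while C8 bridges the two termini. The forecaster argued that the two amino groups on C9 would push electron density toward C7, and that this should help C8-C7 to break while C9-C8 forms. Against this, the forecaster judged that a compact bridged arrangement would be costly, that the conjugation of the diene with the imine would be given up, and that the product would hold a cumulated double bond. From this balance the forecaster inferred its figure for the barrier. For the geometry, the forecaster pictured C8 bridging C7 and C9 roughly evenly, and it expected both partial bonds to be long. The forecaster concluded that the transition state would be central.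

On conventions, barriers are counted from the reactant as the data set optimised it on its own; unless something else is named they are given in electronic energy, in the gas phase, at B3LYP-D3/TZVP. The saddle point and the energies, at B3LYP-D3/TZVP, come from the RGD1 data set, which assigned the saddle point to this reaction with a trained classifier and reports no path followed from it at a DFT level; ours, on the data set's geometries, are the bond orders and charges, at B3LYP-D3(BJ)/def2-SVP. A further convention concerns the electronic structure: by bond order is meant the Wiberg bond order in the IAO basis, by charge the IAO charge, at B3LYP-D3(BJ)/def2-SVP on the data set's geometries.

At the saddle point the calculation gives 2.07 Å for C9-C8 and 1.92 Å for C8-C7 at the transition state. The same two contacts show a C9-C8 bond order of 0.41 and a C8-C7 bond order of 0.48. In the frame the calculation gives a C7-C2 bond order of 1.71 and a C9-C2 bond order of 1.06. On how far the two have changed: C9-C8 has made 45% of its change in bond order, and C8-C7 has made 51% of its change in bond order. The calculation also gives a synchronicity of 0.93 at the transition state.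

For the energies, the calculation gives an 82.0 kcal/mol barrier in electronic energy at B3LYP-D3/TZVP in the gas phase (above the reactant as the data set optimised it on its own). The two sides are separated by a 24.4 kcal/mol reaction energy in electronic energy at B3LYP-D3/TZVP in the gas phase (between the molecules of the two sides, each as the data set optimised it on its own). The way back has a 57.6 kcal/mol reverse barrier in electronic energy at B3LYP-D3/TZVP in the gas phase (above the product as the data set optimised it on its own).

The verdicts can now be given item by item. On the forming bond: the blind forecast of 2.25 Å for C9-C8 at the transition state was 0.18 Å too long. On the breaking bond: the forecast of 2.15 Å for C8-C7 was 0.23 Å too long. On the position of the transition state: the blind forecast that the transition state would be central holds: the transition state is central. On the barrier: the blind forecast of 40.0 kcal/mol for the barrier in electronic energy at B3LYP-D3/TZVP in the gas phase (above the reactant as the data set optimised it on its own) was 42.0 kcal/mol too low.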